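How far does the barrier of this step shift between two kinds of calculation, and what do I allow for on a next step like it?

Let us look at what sits around the reacting atoms in the drawing: `Fc1cc(F)cc(-c2ccc[n:9]c2)c1.C[C:5](=[O:1])[O:7][OH:8]>>Fc1cc(F)cc(-c2ccc[n+:9]([O-:8])c2)c1.C[C:5]([OH:1])=[O:7]`. As drawn, from left to right, this step is an oxidation of a pyridine at nitrogen to its N-oxide by a peracid.

N9 is the ring nitrogen of the pyridine. It bears no hydrogen and no substituent, and each of its two ring neighbours is a carbon with one hydrogen. One of those neighbours is joined to the ring carbon that carries the aryl group. That group is a six-membered carbon ring with two fluorine atoms, each standing two ring bonds away from the carbon that links the two rings.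

In the peracid, C5 carries a methyl group, a double bond to O1 and a single bond to O7. O7 is joined to O8 by a single oxygen-oxygen bond, and O8 carries H8 at the end of the chain.

Now the bonds that change. Two bonds form, N9-O8 and H8-O1. Two bonds break, O8-H8 and O8-O7. In the same step, C5-O1 drops to a single bond and O7-C5 rises to a double bond.

What is new in the products is a formal positive charge on N9 and a formal negative charge on O8, while C5 now belongs to a carboxylic acid group whose hydroxyl oxygen is O1.

The geometries come from B3LYP-D3(BJ)/def2-SVP; the barriers, electronic energies in the gas phase, count from the separated molecules. This step's barrier reads 12.9 kcal/mol at B3LYP-D3(BJ)/def2-SVP and 14.4 kcal/mol at B3LYP-D3(BJ)/def2-TZVP, a move by +1.5 kcal/mol. In its class the 58 steps computed alike have a median move of +1.5 kcal/mol; eight of ten of those steps lie between +1.1 kcal/mol and +3.0 kcal/mol: this step lies inside that span. Take what B3LYP-D3(BJ)/def2-SVP gives for the barrier of a next step computed alike, add the class's median, and the result estimates the B3LYP-D3(BJ)/def2-TZVP barrier within an allowance of 1.5 kcal/mol: of the steps counted, eight of ten or more bear that out. Left as they are, this step's two barriers are 1.5 kcal/mol apart; after the median is added the sum, 14.4 kcal/mol, stands 0.0 kcal/mol away, within the allowance. The 58 steps counted include this step.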